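`[CH2:4]=[CH:8][CH:9]=[CH2:6].C1CC1[CH:5]=[O:7]`

The single change between the two structures is one group on the diene: one hydrogen on C6 of `[CH2:4]=[CH:8][CH:9]=[CH2:6]` is replaced by a nitro group in `[CH2:4]=[CH:8]/[CH:9]=[CH:6]/[N+](=O)[O-]`. The partner, the aldehyde `[O:7]=[CH:5]C1CC1`, is the same in both reactions, with its cyclopropyl ring on the carbonyl carbon C5. In each reaction C4-C5 forms, C6-O7 forms, C8-C9 rises to a double bond, and C4-C8, C9-C6 and C5-O7 drop to single bonds. The reacting atoms form a ring of six atoms at the transition state, exo in both members. The changed group therefore sits directly on an atom that gains a bond: C6 is the diene terminus that takes up O7, and in the nitro product it carries both the nitro group and that ring oxygen. C4, at the other end of the diene, carries no new group.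

What does this group do to the barrier, what does it do to the two new bonds at the transition state, and where does the step end? Barriers are counted from the separated molecules; unless something else is named they are given in electronic energy, in the gas phase, at ωB97M-V/def2-TZVP//B3LYP-D3(BJ)/def2-SVP. On that footing, from the hydrogen member to the nitro member the barrier in electronic energy above the separated molecules at ωB97M-V/def2-TZVP//B3LYP-D3(BJ)/def2-SVP in the gas phase goes up by 1.9 kcal/mol, from 30.1 kcal/mol to 32.0 kcal/mol.

Now the two saddle points. In both members, the bond to ask about now is C6-O7, which forms at the carbon that carries the change; then comes C4-C5, at the other end of the diene. The bond orders are of Wiberg's kind, in the IAO basis, at B3LYP-D3(BJ)/def2-SVP. How far has each bond come in the two members, and how evenly do the two move? In the calculation, the two members are about the same in the mean share of their change in bond order that the two forming bonds have made, the share of its change in bond order that C4-C5 has made, the share of its change in bond order that C6-O7 has made and the synchronicity, all at the transition state. As for the place of the saddle point along the path, the transition state is central in both members.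

Where does each reaction end? For the two sides of the step, the reaction energy in electronic energy between the separate, relaxed molecules of the two sides at ωB97M-V/def2-TZVP//B3LYP-D3(BJ)/def2-SVP in the gas phase for the hydrogen member, -24.1 kcal/mol, is higher than that for the nitro member, -29.2 kcal/mol. A second pair of barriers comes from the method that gave the geometries: the barrier in electronic energy above the separated molecules at B3LYP-D3(BJ)/def2-SVP in the gas phase for the nitro member, 27.8 kcal/mol, is higher than that for the hydrogen member, 25.4 kcal/mol.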